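`Clc1cc[n:8]cc1.Clc1ccc([C:7](=[O:6])[O:9][OH:2])cc1`

On the left of the board we have a six-membered ring with the nitrogen N8 in it and a chlorine across the ring from N8. Beside it stands the peracid: C7 carries the doubly bonded O6 and also O9, O9 is joined to O2, and O2 bears H2. A second ring, with its own chlorine, sits on C7. We write the whole step out: `Clc1cc[n:8]cc1.Clc1ccc([C:7](=[O:6])[O:9][OH:2])cc1>>Clc1cc[n+:8]([O-:2])cc1.Clc1ccc([C:7]([OH:6])=[O:9])cc1`. As drawn, from left to right, this step is an oxidation of a pyridine at nitrogen to its N-oxide by a peracid. Reading the two sides against each other, we see that N8-O2 and H2-O6 form and that O2-H2 and O2-O9 break, so two bonds form and two break.

From the structures alone, the forecaster reasoned that N8 would attack O2 along the axis of O2-O9. The forecaster expected the chlorine on the pyridine ring to make N8 a poorer nucleophile. The forecaster expected the chlorine on the peracid ring to make the departing unit a better leaving group, and it reasoned that the two effects on the barrier would roughly cancel. The attack on O2 and the loosening of O2-O9 should be one electronic event, so the forecaster concluded that these two bonds would change together. The forecaster reasoned that the stretching needed in the peroxide bond would put the transition state at the centre of the path. The forecaster pictured H2 as crossing to O6 only after the transition state, so the path should run in two stages, a bond exchange and then a proton relay.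

Now we bring in the calculation. The level is B3LYP-D3(BJ)/def2-SVP in the gas phase, the energies are given in electronic energy and a barrier is counted from the complex of the two partners, unless something else is named. By bond order is meant the Wiberg bond order in the IAO basis. We keep our eyes on the atoms around O2, and there we see that once 24% of the stretch of the path in which the bonds change lies behind, the electronic energy at B3LYP-D3(BJ)/def2-SVP in the gas phase has come to 23.0 kcal/mol above the complex of the two partners; N8-O2 measures 1.98 Å (bond order 0.29), H2-O6 measures 1.66 Å (0.13), O2-H2 measures 1.00 Å (0.72), O2-O9 measures 1.71 Å (0.66).

Where does the transition state lie? The transition state comes at 43% of the stretch of the path in which the bonds change. The blind forecast that the transition state would be central does not hold: early or late is judged here by the bond orders: on average the four forming and breaking bonds have come 29% of their way at the transition state (early under 40%, late over 60%), which makes it early; the place on the way, in per cent of the stretch, is a second measure.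

How high does it stand? We arrive at a 30.4 kcal/mol barrier in electronic energy above the complex of the two partners at ωB97M-V/def2-TZVP//B3LYP-D3(BJ)/def2-SVP in the gas phase. Beside it stands a 25.2 kcal/mol barrier in electronic energy above the complex of the two partners at B3LYP-D3(BJ)/def2-SVP in the gas phase. The blind forecast of 16.0 kcal/mol for the barrier in electronic energy above the complex of the two partners at B3LYP-D3(BJ)/def2-SVP in the gas phase came out 9.2 kcal/mol too low.

Now we turn to O2-H2 and H2-O6, and there we see that once 73% of the stretch of the path in which the bonds change lies behind, the electronic energy at B3LYP-D3(BJ)/def2-SVP in the gas phase has come to 17.7 kcal/mol above the complex of the two partners; N8-O2 measures 1.55 Å (bond order 0.85), H2-O6 measures 1.50 Å (0.27), O2-H2 measures 1.09 Å (0.59), O2-O9 measures 2.14 Å (0.14). From the point at 73% of that stretch the energy has 47.0 kcal/mol yet to fall to the minimum at the product end of the path. The calculation gives a reaction energy of -29.3 kcal/mol in electronic energy between the minima at the two ends of the path at B3LYP-D3(BJ)/def2-SVP in the gas phase.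

Do the bonds change together or one after the other? Along the path N8-O2 changes before O2-H2, and along the path O2-O9 changes before O2-H2. The blind forecast that the two bonds would change together along the path is left without a verdict here. As to the shape of the path, the forecast that the path would run in two stages does not hold: the path has a single stage.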